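`C[CH:5]1OC[CH2:4][O:8]1>>C[C:5]1=[O+:8][CH-:4]CO1.[H][H]` is the first reaction, and five of its atoms are named here. C5 is the ring carbon that bears the methyl group. It is bonded to both ring oxygens, and H5 is the one hydrogen on it. O8 is one of those two oxygens. C4 is the methylene carbon on the other side of O8, and H4 is one of its two hydrogens. Unlabelled are the methyl carbon, the other ring oxygen and the second ring methylene.

`C[C@@H:7]1OC[O:12][CH2:9]1>>C[CH2:7]OC[O+:12]=[CH-:9]` is the second reaction, with four named atoms. C7 is the ring carbon that bears the methyl group. It carries one hydrogen of its own and is bonded to an unlabelled ring oxygen and to C9. C9 is the ring methylene next to it, and H9 is one of the two hydrogens on C9. O12 is the ring oxygen bonded to C9. Beyond O12 comes a methylene group that joins the two oxygens.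

What kind of molecule is each reactant? Each is a saturated ring of five members, three carbons and two oxygens, with one carbon between the oxygens and one methyl group on the ring. In the first reactant the methyl group stands on the carbon between the oxygens. In the second reactant it stands on a carbon of the two-carbon bridge. Neither drawing shows a formal charge.

Which bonds change in the first reaction? C4-H4 breaks. C5-H5 breaks. H5-H4 forms, and the two hydrogens depart as a hydrogen molecule, `[H][H]`. C5-O8 rises to a double bond. The ring is still closed in the product `C[C:5]1=[O+:8][CH-:4]CO1`. There O8 carries a positive formal charge, and C4, now with one hydrogen, carries a negative one.

Which bonds change in the second reaction? C9-H9 breaks. C7-H9 forms: the hydrogen passes from one carbon to the neighbouring carbon. C7-C9 breaks, and with it the ring opens to a chain. C9-O12 rises to a double bond. In the product `C[CH2:7]OC[O+:12]=[CH-:9]` C7 is the methylene of an ethyl group bound to oxygen. C9 is the chain end, with one hydrogen and a negative formal charge, and O12 is positive.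

Where are the two reactions alike as drawn? Each gives up a carbon-hydrogen bond on a methylene next to a ring oxygen. Each ends with a carbon-oxygen double bond, a positive oxygen and a negative carbon, where the start had no charge at all.

Where are they unlike? In the first product the negative carbon and the doubly bonded carbon are two different neighbours of the positive oxygen. In the second product one and the same carbon is both. The first reaction breaks two bonds to hydrogen and keeps every bond between ring atoms. The second breaks one bond to hydrogen and one carbon-carbon bond of the ring, and its hydrogen remains bound to carbon. On the count of molecules and the part of hydrogen, the first reaction's one reactant molecule ends as two molecules, the second reaction's stays one; in both a hydrogen is among the atoms whose bonds form or break.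

How high is the barrier of the hydrogen loss and of the ring opening?

The level is ωB97M-V/def2-TZVP on geometries from B3LYP-D3(BJ)/def2-SVP in the gas phase throughout; each barrier is counted from the minimum at the reactant end of the path. Zero-point and thermal terms come from a frequency calculation at B3LYP-D3(BJ)/def2-SVP, at 298.15 K. The first reaction's barrier in kcal/mol: electronic energy 88.8; with zero-point energy 82.5; enthalpy 82.6; free energy (harmonic, 1 atm) 82.9; free energy (low modes after Grimme, 1 M) 82.6. The second reaction's barrier in kcal/mol: electronic energy 83.9; with zero-point energy 79.6; enthalpy 79.6; free energy (harmonic, 1 atm) 80.0; free energy (low modes after Grimme, 1 M) 79.8.

Moving the standard state from 1 atm to 1 M leaves both free-energy barriers as they are: in each reaction one species goes in and one saddle point comes out. Apart from the standard state, the last step moves the first reaction's barrier by -0.3 and the second's by -0.2 kcal/mol: the low modes' treatment after Grimme.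

For the departure of a hydrogen molecule from the closed ring, -6.3 kcal/mol is the first reaction's zero-point step; the 184 reactions in which one molecule ends as more, where two hydrogens leave carbon as a hydrogen molecule, have a median of -6.3, with the first tenth at -7.2 and the last at -5.0 kcal/mol: it lies between the two tenths. For the hydrogen shift that opens the ring, -4.3 kcal/mol is the second reaction's zero-point step; the 554 reactions in which one molecule stays one, where a hydrogen goes from carbon to carbon, have a median of -3.4, with the first tenth at -4.5 and the last at -2.5 kcal/mol: it lies between the two tenths.

With the two ring compounds set side by side, zero-point energy shifts the first reaction's barrier by -6.3 and the second reaction's by -4.3 kcal/mol; 2.0 kcal/mol lies between the two steps, and the lower one is the first reaction's. Among the vibrations of the two rings, above 2,500 cm-1 the first reaction has eight modes in the reactant and seven at the saddle point, the second eight and seven; in both the first count equals the number of bonds to hydrogen atoms. For hydrogen departure and hydrogen shift alike, of the two zero-point steps the modes above 2,500 cm-1 give -4.4 in the first reaction and -4.4 kcal/mol in the second, about the same; all other modes together give -1.9 and +0.1 kcal/mol. Between a ring that sheds a hydrogen molecule and a ring that opens to one chain, the zero-point step is the lower for the reaction whose molecule ends as more, as in 65 of 100 pairs of this kind.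

For the ring that keeps its five members and the ring that opens, in electronic energy the first reaction's barrier is the higher by 4.9 kcal/mol, in free energy (low modes after Grimme, 1 M) by 2.8 kcal/mol: the gap has shrunk by 2.1 kcal/mol.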